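`N/[C:4]([C:5](O)=[O:8])=[CH:9]\O`

Look first at what both reactions share. In each, an amino group sits on C4, a carboxylic acid carbon C5 is attached to C4, and C4 is doubly bonded to C9. In each, the carbonyl oxygen O8 swings round to C9, the C9-O8 bond forms, and the reacting atoms form a ring of four atoms at the transition state. You can read the bookkeeping off the drawings: C4-C9 drops to a single bond, C5-C4 rises to a double bond, and C5-O8 drops to a single bond. Here is the hydroxy case written out: `N/[C:4]([C:5](O)=[O:8])=[CH:9]\O>>N[C:4]1=[C:5](O)[O:8][CH:9]1O`. And here is the methyl case: `C/[CH:9]=[C:4](\N)[C:5](O)=[O:8]>>C[CH:9]1[O:8][C:5](O)=[C:4]1N`.

What has been changed? Only the group on C9, hydroxy in `N/C(=C\O)C(=O)O` and methyl in `C/C=C(\N)C(=O)O`. Where does it sit? Directly on an atom that receives the new bond. That leaves you with several questions. How high is each barrier? How long is the new bond at each transition state? What charge do its two ends carry? Where does each step end?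

Before any energy, the convention: the level is ωB97M-V/def2-TZVP//B3LYP-D3(BJ)/def2-SVP in the gas phase and the energies are given in electronic energy, unless something else is named; a barrier is counted from the minimum at the reactant end of the path. Now to the barriers, where the calculation finds that from the methyl member to the hydroxy member the barrier in electronic energy above the minimum at the reactant end of the path at ωB97M-V/def2-TZVP//B3LYP-D3(BJ)/def2-SVP in the gas phase goes down by 10.2 kcal/mol, from 62.2 kcal/mol to 52.0 kcal/mol.

Turn to the transition states. The varied group stands on C9. The bond to ask about is C9-O8, and in the optimised structures C9-O8 at the transition state of the methyl member, 1.92 Å, is longer than that bond at the transition state of the hydroxy member, 1.88 Å. As for where the saddle point lies along the path, the transition state is central in both members.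

Next come the charges, and you need to know what the word means here: charges are IAO charges and bond orders are Wiberg bond orders in the IAO basis, at B3LYP-D3(BJ)/def2-SVP. What sits on the carbon that carries the varied group? The computed result is that the charge on C9 at the transition state of the methyl member, 0.11 e, is more negative than that at the transition state of the hydroxy member, 0.27 e. And on the oxygen that attacks it? There, the charge on O8 at the transition state of the methyl member, -0.48 e, and that at the transition state of the hydroxy member, -0.50 e, are about the same.

One question remains: where does each step end? Between the end points of the two paths, the reaction energy in electronic energy between the minima at the two ends of the path at ωB97M-V/def2-TZVP//B3LYP-D3(BJ)/def2-SVP in the gas phase for the methyl member, 44.2 kcal/mol, and that for the hydroxy member, 45.1 kcal/mol, are about the same.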